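`CC(=O)/[CH:6]=[N+:9](\C)[CH2-:5].CC(=O)O[CH:8]=[CH2:7]>>CC(=O)O[C@H:8]1[C@@H:6](C(C)=O)[N:9](C)[CH2:5][CH2:7]1`

`CC(=O)/[CH:6]=[N+:9](\C)[CH2-:5].C[CH:8]=[CH2:7]>>CC(=O)[C@H:6]1[N:9](C)[CH2:5][CH2:7][C@H:8]1C`

The pair shown is made of two reactions of a single class: each time, from left to right as drawn, a 1,3-dipolar cycloaddition of an azomethine ylide to an alkene.

One change separates the pair: the acetoxy member has an acetoxy group on C8, attached through its ester oxygen, and the methyl member has a methyl group on C8. Left-hand side, both members: two separate molecules. One is the azomethine ylide, with a formally negative methylene carbon C5 on a formally positive N9, and N9 double-bonded to C6, which bears an acetyl group. The other is the alkene, with C7 as its methylene end and C8 as the carbon bearing the varied group. Right-hand side, both members: one neutral molecule. It contains a five-membered ring of one nitrogen and four carbons. Two bonds are new there: C6-C8 forms and C5-C7 forms. C8-C7 drops to a single bond, the carbon-nitrogen double bond of the ylide is a single bond on the right, and the formal charges on C5 and N9 are gone. Every pair of atoms bonded on the left is still bonded on the right. The varied group stands directly on a reacting atom on both sides: on the left on the alkene carbon C8, on the right on C8 as a ring carbon bonded to C6 and C7.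

The four numbers rest on the structures optimised at B3LYP-D3(BJ)/def2-SVP; one definition serves both members: right-hand side less left-hand side, taken between the separate, relaxed molecules of the two sides; lower means further towards the negative; at 1.0 kcal/mol or less apart, two reaction energies are too close to call; neither the kind of energy nor the medium changes: each number is an electronic reaction energy in the gas phase.

The acetoxy member's reaction energy at B3LYP-D3(BJ)/def2-SVP amounts to -55.1 kcal/mol, the methyl member's to -53.4 kcal/mol: the acetoxy member is lower in reaction energy by 1.7 kcal/mol.

For the reaction energy at B3LYP-D3(BJ)/def2-TZVP the calculation returns -47.4 kcal/mol for the acetoxy member and -46.3 kcal/mol for the methyl member; the acetoxy member's reaction energy is the lower of the two, by 1.1 kcal/mol.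

The difference, the methyl member's reaction energy less the acetoxy member's, is itself a reaction energy: that of a formal exchange, the methyl member's reaction run forwards and the acetoxy member's run backwards.

Putting B3LYP-D3(BJ)/def2-TZVP in place of B3LYP-D3(BJ)/def2-SVP shifts the acetoxy member's reaction energy by +7.7 kcal/mol and the methyl member's by +7.1 kcal/mol; the difference between the two changes by 0.6 kcal/mol, from +1.7 kcal/mol to +1.1 kcal/mol.

In this class, where 603 pairs of 487 reactions are counted, signs aside, the median is 6.9 kcal/mol for a reaction energy's shift and 0.5 kcal/mol for a difference's change, and 1.1 kcal/mol bounds the change in eight pairs out of ten; a lower member can be named at B3LYP-D3(BJ)/def2-SVP in 488 pairs: at B3LYP-D3(BJ)/def2-TZVP the same member is lower in 441, the other in none, and the call is too close in 47; this pair is one of the pairs counted for the class.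

On a further pair from this class, estimate the difference at B3LYP-D3(BJ)/def2-TZVP by the one at B3LYP-D3(BJ)/def2-SVP; eight times out of ten the two lie within 1.1 kcal/mol; the lower member stays the lower in 441 of 488 pairs that can be ranked; for a single reaction energy the median shift is 6.9 kcal/mol: at least twice a difference's 0.5 kcal/mol; whether either level is right in itself, these counts do not say.

The rule, applied to this pair, misses by 0.6 kcal/mol, within the 1.1 kcal/mol allowed; and the acetoxy member keeps the lower reaction energy from B3LYP-D3(BJ)/def2-SVP to B3LYP-D3(BJ)/def2-TZVP.

How often such an estimate holds was counted on some computed cases of the class; for further cases it may hold less often.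

On the same geometries the more reliable ωB97M-V/def2-TZVP gives reaction energies of -61.5 kcal/mol for the acetoxy member and -60.0 kcal/mol for the methyl member.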